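We begin at the reactant end of the path, with every bond still as drawn on the left of the board: `CS[C:1](=[S:5])[O:7][c:3]1ccccc1C(C)C>>CS[C:1]([S:5][c:3]1ccccc1C(C)C)=[O:7]`. Let us take the left side atom by atom. The molecule has one six-membered carbon ring, and an isopropyl group stands on that ring. C1 has three neighbours: the sulfur of a methylthio group, S5 through a double bond, and O7 through a single bond. O7 is also bonded to C3, a carbon of the ring, and the isopropyl group stands on the ring carbon next to C3. On the right side, the ring is bonded through C3 to S5, and O7 is the doubly bonded atom on C1.

As drawn, from left to right, this step is a 1,3 shift of an aryl group from oxygen to sulfur in O-aryl thiono compounds.

Now we read the two sides against each other. C3-S5 forms and C3-O7 breaks. On C1, C1-S5 drops to a single bond and O7-C1 rises to a double bond. The methylthio group stays on C1 on both sides, and the isopropyl group stays on its ring carbon. So C3 is the atom that changes partner: oxygen on the left, sulfur on the right.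

Those are the drawings; now we turn to the calculation. For the numbers that come, unless the sentence names something else, read every energy as electronic energy at B3LYP-D3(BJ)/def2-SVP in the gas phase and every barrier as measured from the minimum at the reactant end of the path. For the bonds, the bond orders are of Wiberg's kind, in the IAO basis and the charges are IAO charges.

How do C3-S5 and C3-O7 stand at the near end of the stretch in which the bonds change? Looking at these two bonds at C3, we find that 3% into the stretch of the path in which the bonds change, the electronic energy at B3LYP-D3(BJ)/def2-SVP in the gas phase stands at 17.2 kcal/mol above the minimum at the reactant end of the path; C3-S5 is 2.63 Å long (bond order 0.06), C3-O7 is 1.49 Å long (0.87).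

Where on this stretch does the transition state lie? The transition state comes at 47% of the stretch of the path in which the bonds change.

How high does it stand? The calculation finds a barrier that comes to 39.9 kcal/mol above the minimum at the reactant end of the path, in electronic energy at B3LYP-D3(BJ)/def2-SVP in the gas phase. Beside that stands a barrier that comes to 42.2 kcal/mol above the minimum at the reactant end of the path, in electronic energy at ωB97M-V/def2-TZVP//B3LYP-D3(BJ)/def2-SVP in the gas phase.

And how do the forming and breaking bonds stand there, judged by bond order? At the transition state the two forming and breaking bonds stand, on average, at 53% of their change in bond order; under 40% counts as early and over 60% as late, so it is central; the per cent of the stretch measures something else, the place on the way. The path has a single stage.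

What do C3-S5 and C3-O7 look like at the far end of the stretch? Back at C3, we find that 96% into the stretch of the path in which the bonds change, the electronic energy at B3LYP-D3(BJ)/def2-SVP in the gas phase stands at 14.1 kcal/mol above the minimum at the reactant end of the path; C3-S5 is 2.02 Å long (bond order 0.92), C3-O7 is 2.31 Å long (0.03).

In the calculation, the path goes on beyond the point at 96% of that stretch: the energy there is still 27.2 kcal/mol above the minimum at the product end of the path. The calculation gives a -13.1 kcal/mol reaction energy between the minima at the two ends of the path, in electronic energy at B3LYP-D3(BJ)/def2-SVP in the gas phase.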